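We put two arrows on the board, `C1N[C@@H:14]([C:13]#[N:11])[C@H:1]1[CH3:10]>>C(N[CH:14]=[C:13]=[NH:11])[CH:1]=[CH2:10]` and `C/C=[C:4](O)\[C:7](=[CH:5]\N)[NH2:9]>>C/C=[C:4](/O)[CH:5](N)[C-:7]=[NH2+:9]`. Between the opening of a four-membered ring with a hydrogen passing from carbon to nitrogen and the shift of a carbon group from one carbon to its neighbour in an open chain, which has the higher barrier in electronic energy, and where do the two stand relative to each other in free energy?

We start with the first reaction and its reactant, `C1N[C@@H:14]([C:13]#[N:11])[C@H:1]1[CH3:10]`. It is a saturated ring of four atoms: one nitrogen, which carries a hydrogen, one methylene group, and the two stereocentres C1 and C14, which are bonded to each other. C1 bears a methyl group, whose carbon is C10 and one of whose hydrogens is H10. C14 bears a cyano group, carbon C13 and nitrogen N11. We trace a loop with the pen: H10, C10, C1, C14, C13, N11, and back to H10. These are the reacting atoms, and at the saddle point they form a ring of six atoms. Around that loop, C10-H10 breaks and N11-H10 forms: the hydrogen leaves the methyl carbon and lands on the cyano nitrogen. C1-C14 breaks, and with it the four-membered ring opens. C10-C1 rises to a double bond, and C14-C13 rises to a double bond. The cyano triple bond is drawn as a double bond on the product side. What we hold at the end is `C(N[CH:14]=[C:13]=[NH:11])[CH:1]=[CH2:10]`: an open chain with a terminal alkene, a methylene group, the amine nitrogen still carrying its hydrogen, and then a carbon-carbon-nitrogen unit with two double bonds sharing C13, closed off by the new N11-H10 bond. Two bonds break and one forms.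

Now the second reaction and its reactant, `C/C=[C:4](O)\[C:7](=[CH:5]\N)[NH2:9]`. We see an open chain of five carbons with two carbon-carbon double bonds joined through one single bond. A methyl group sits on an alkene carbon; the other carbon of that alkene is C4, and it bears a hydroxyl group. C4 is bonded to C7, which bears the amino group N9 and is doubly bonded to C5; C5 carries one hydrogen and a second amino group. C4-C7 breaks and C4-C5 forms: the hydroxyl-bearing alkenyl group moves over from C7 to the neighbouring C5. C7-C5 drops to a single bond, and C7-N9 rises to a double bond. C4, C5 and C7 form a ring of three at the saddle point, and the changing bond C7-N9 lies outside it. The product is `C/C=[C:4](/O)[CH:5](N)[C-:7]=[NH2+:9]`. C5 is now a saturated carbon holding C4, its amino group, its hydrogen and C7. C7 is left with two neighbours, C5 and N9, and is drawn with a negative formal charge, while N9 is drawn with a positive one. One bond breaks and one forms, and every hydrogen stays on the atom where it started.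

Side by side, both are rearrangements of a small molecule with five carbons and two nitrogens, both break a carbon-carbon bond, and both end with a carbon-nitrogen double bond as drawn. They part in much else. The ring compound has eight bonds to hydrogen and the chain has ten; the chain carries an oxygen; one opens a ring and the other stays a chain throughout; one product is drawn free of formal charges and the other carries a pair of them. Read off the two arrows, one or more of the bonds that form or break in the first reaction end at a hydrogen atom, in the second reaction none does; both start from one molecule and end as one.

The level is ωB97M-V/def2-TZVP on geometries from B3LYP-D3(BJ)/def2-SVP in the gas phase throughout; each barrier is counted from the minimum at the reactant end of the path. A frequency calculation at B3LYP-D3(BJ)/def2-SVP gives the zero-point and thermal terms; the temperature is 298.15 K. The first reaction's barrier in kcal/mol: electronic energy 59.2; with zero-point energy 54.7; enthalpy 54.4; free energy (harmonic, 1 atm) 55.5; free energy (low modes after Grimme, 1 M) 55.4. From electronic energy to free energy, the second reaction's barrier in kcal/mol reads 56.6 (electronic energy), 54.7 (zero-point energy added), 54.3 (enthalpy), 55.5 (free energy, harmonic, 1 atm), 55.3 (free energy, low modes after Grimme, 1 M). A move of the standard state from 1 atm to 1 M changes neither free-energy barrier: one species goes in and one saddle point comes out in each reaction. What is left of the last step once the standard state is set aside, -0.1 in the first reaction and -0.2 kcal/mol in the second, is the low modes' treatment after Grimme.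

Back to the ring opening with its hydrogen hop and the carbon shift in the chain: in electronic energy the first reaction's barrier is the higher by 2.6 kcal/mol; in free energy (low modes after Grimme, 1 M) the two lie within 1.0 kcal/mol of each other: the gap has closed to within that mark. Set the hop from methyl carbon to cyano nitrogen beside its own kind: -4.5 kcal/mol is the first reaction's zero-point step; the 624 reactions from one molecule, where a hydrogen goes from carbon to nitrogen, have a median of -3.9, with the first tenth at -4.9 and the last at -3.1 kcal/mol: it lies between the two tenths. For the carbon shift through its ring of three, among the 665 reactions from one molecule with no hydrogen among the atoms whose bonds form or break, whose changing bonds close a ring of three, the zero-point step has a median of -1.8 and its first and last tenth at -2.6 and -1.0 kcal/mol: the second reaction's, -1.9 kcal/mol, lies between these two tenths. With the hydrogen hop and the carbon shift next to each other again, adding zero-point energy moves the first reaction's barrier by -4.5 and the second reaction's by -1.9 kcal/mol: the first reaction's step is the lower by 2.6 kcal/mol. Now C10-H10, the bond to hydrogen that breaks at the methyl group: the first reaction has eight modes above 2,500 cm-1 in the reactant and seven at the saddle point; the second has ten and ten; in both the first count equals the number of bonds to hydrogen atoms. On the same division of each molecule's motions, of the two zero-point steps the modes above 2,500 cm-1 give -4.2 in the first reaction and -0.1 kcal/mol in the second, 4.1 kcal/mol apart, the lower in the first reaction; all other modes together give -0.3 in the first and -1.8 kcal/mol in the second. Across pairs built like ours, one with a hydrogen on the move and one with carbon alone, the zero-point step is the lower where a hydrogen is among the atoms whose bonds form or break, as in 79 of 100 pairs of this kind. In the first reaction the bond to hydrogen that is being broken has lost its stiff stretch at the saddle point: that motion has become the way over the barrier; half a quantum of a stretch near 3,000 cm-1, some 4 kcal/mol, is no longer there to be paid.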